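Two bonds have to be made in `[CH2:5]=[N+:9]=[N-:6].CCO[C:3]#[CH:2]>>CCO[C:3]1=[CH:2][CH2:5][N:9]=[N:6]1`: C5-C2 forms between the diazo carbon and the terminal carbon of the alkyne, and N6-C3 forms between the terminal nitrogen of the dipole and the alkyne carbon that carries oxygen. None of the drawn bonds breaks outright: C5-N9 drops to a single bond, and C2-C3 drops to a double bond. The dipole is diazomethane: C5 bears two hydrogens and is double-bonded to N9, which has a formal positive charge, and N9 is double-bonded to N6, which has a formal negative charge. Its partner is ethoxyacetylene, a terminal alkyne in which C2 bears one hydrogen and C3 bears the ethoxy group through its oxygen. The product has a new five-membered ring without formal charges, in which C5 is a saturated methylene carbon and C2 and C3 are the two alkene carbons.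

For this reaction's class there is a card (a summary in numbers, counted over reactions of one class), made from 48 reactions that we computed ourselves; as drawn, each is a 1,3-dipolar cycloaddition of a diazo compound to an alkyne; these reactions all pair a diazo compound with a terminal alkyne; of each the card counts the path that bonds the substituted carbon of the alkyne to the nitrogen end of the dipole. From one of the card's reactions to the next the group on the diazo carbon and the group on the triple bond change; nothing else that is drawn differs among them. A barrier counts from the separated molecules; all energies are electronic, at ωB97M-V/def2-TZVP//B3LYP-D3(BJ)/def2-SVP in the gas phase. The card's barriers have a median of 15.1 kcal/mol; eight of ten lie between 11.1 kcal/mol and 18.4 kcal/mol. Tried on its own members, each left out in turn, the median of the others misses the calculated barrier by 2.2 kcal/mol on the mean; 44% of these estimates lie within two kcal/mol. Made without this reaction, the estimate is 15.1 kcal/mol. The barrier that the calculation finds for this reaction is 18.2 kcal/mol. This barrier lies inside the span in which eight of ten of the card's barriers lie. By 3.1 kcal/mol the estimate is too low: a miss larger than the card's mean error, 2.2 kcal/mol. At the saddle point, the card has C5-C2 between 2.15 Å and 2.25 Å in eight of ten reactions and estimates 2.21 Å; calculated: 2.24 Å; the card has N6-C3 between 2.30 Å and 2.54 Å in eight of ten reactions and estimates 2.38 Å; calculated: 2.51 Å.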